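`C/[CH:5]=[CH:2]/[C:7](=[O:4])[NH2:6]`

Which groups sit at the reacting atoms? C5 bears a methyl group and one hydrogen. C2, its partner in the carbon-carbon double bond, bears one hydrogen. C7 stands next to C2 and bears the carbonyl oxygen O4 and the amino nitrogen N6. The reactant is an unsaturated primary amide, with the methyl group and the amide group trans across the double bond. The reaction as drawn is `C/[CH:5]=[CH:2]/[C:7](=[O:4])[NH2:6]>>C[C@H:5]([CH:2]=[C:7]=[O:4])[NH2:6]`.

The steps of one class all share one pattern of changing bonds between the same elements; in this step a carbon-nitrogen bond forms, a carbon-nitrogen bond breaks, a carbon-carbon single bond becomes a double bond and a carbon-carbon double bond becomes a single bond; the members are steps that start from one molecule, taken from two public data sets and computed anew. The sorting looks at the changing bonds and at which of them share an atom, at nothing beyond in the molecule; the members hold up to 9 non-hydrogen atoms.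

Where does the amino group start, and where does it end? C7-N6 breaks and N6-C5 forms. C2 lies between these two carbons.

What happens to the carbon chain? C2-C5 drops to a single bond, and C7-C2 rises to a double bond.

Which atoms form the ring at the saddle point? N6, C5, C2 and C7 form a four-membered ring there, and O4 lies outside it.

What is new in the product `C[C@@H:5]([NH2:6])[CH:2]=[C:7]=[O:4]`? It is a ketene: C7 now bears two double bonds, one to C2 and one to O4. C5 now bears four different groups: methyl, hydrogen, amino and the ketene unit. It is a stereocentre.

One level throughout, B3LYP-D3(BJ)/def2-SVP, gas phase, geometries and harmonic frequencies included; in this class one molecule passes through the saddle point; each barrier is taken from the minimum at the reactant end of the path. The energy that vibrations keep at absolute zero, the zero-point energy, differs between starting point and saddle point: that difference is added to the electronic barrier. In electronic energy the barrier is 59.5 kcal/mol, with zero-point energy 58.2 kcal/mol: this step's correction comes to -1.3 kcal/mol. Among 165 steps of this class the correction runs from -2.9 kcal/mol to -1.1 kcal/mol in four cases of five, with -1.8 kcal/mol as its median; the step told here lies inside that range. For a further step of the class: its electronic barrier less 1.8 kcal/mol, margin 1.1 kcal/mol: enough in at least four of five counted steps. What the median correction gives here, 57.7 kcal/mol, misses the computed 58.2 kcal/mol by 0.5 kcal/mol: inside the margin.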